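Which bonds have to be made and broken in `N#C[C:8]1=[C:4](C(F)(F)F)[C@@H:6]2O[C@H:5]1[CH:2]=[CH:1]2>>N#C[c:8]1[c:4](C(F)(F)F)[cH:6]o[cH:5]1.[CH:1]#[CH:2]`, and what stands on each side?

As drawn, from left to right, this step is a retro-Diels-Alder loss of an alkyne from a 7-oxanorbornadiene to a furan.

The two bonds that break are C6-C1 and C5-C2, and no pair of atoms that was apart in the reactant is bonded in the products. The reactant is a bicycle with C5 and C6 as its bridgeheads, each carrying one hydrogen. Three bridges join them: the ring oxygen, the pair C8 and C4, and the pair C2 and C1. C8 bears the cyano group, C4 bears the trifluoromethyl group, and C1 and C2 each bear one hydrogen.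

One product is a furan with a five-membered ring of four carbons and one oxygen. In it the oxygen stands between C5 and C6, and C8 and C4 complete the ring. With the furan drawn in alternating bonds, C6-C4 rises to a double bond, C8-C5 rises to a double bond, and C4-C8 drops to a single bond. The other product is ethyne, made of C1 and C2, and C2-C1, a double bond in the reactant, is a triple bond there.

By reaction energy is meant the difference between the separate, relaxed molecules of the two sides; one set of geometries, optimised at B3LYP-D3(BJ)/def2-SVP, serves both levels; all energies are electronic energies in the gas phase.

The reaction energy of this step is 12.6 kcal/mol at M06-2X/def2-TZVP, 16.6 kcal/mol at ωB97M-V/def2-TZVP; that is a shift of +4.0 kcal/mol.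

In this class, with 242 steps counted, the median shift is +4.5 kcal/mol, with eight of ten between +3.7 kcal/mol and +5.5 kcal/mol; among those counted, this step lies inside that span.

Given a further step of the class, the class's rule gives that step's reaction energy at ωB97M-V/def2-TZVP as the one at M06-2X/def2-TZVP plus 4.5 kcal/mol, allowing 1.0 kcal/mol, that span's farthest reach from its median; it is the shift's spread that the margin measures: how near either level comes to the true value is another matter.

On this step: 12.6 kcal/mol plus 4.5 kcal/mol gives 17.1 kcal/mol; at ωB97M-V/def2-TZVP the calculation gives 16.6 kcal/mol, 0.5 kcal/mol away, inside the margin.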